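`N[C:9](O[N:1]=[C:6](N)N)=[O:7]`

What is the barrier of this step in two kinds of calculation, and what do I allow for on a next step of its class?

Let us begin with the drawing, where C9 bears an amino group and the oxygen that links it to N1, and C6 bears two amino groups: `N[C:9](O[N:1]=[C:6](N)N)=[O:7]>>N[C:9]12O[N:1]1[C:6](N)(N)[O:7]2`. The bonds that change in this step: a carbon-nitrogen bond forms, a carbon-oxygen bond forms, a carbon-nitrogen double bond becomes a single bond and a carbon-oxygen double bond becomes a single bond; the members of its class, steps that start from one molecule, drawn from two public data sets and recomputed here, share this pattern. The sorting looks at the changing bonds and at which of them share an atom, at nothing beyond in the molecule; the members hold up to 8 non-hydrogen atoms.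

Now put labels on those changes. The reactant `N[C:9](=[O:7])O[N:1]=[C:6](N)N` is an open chain: C9 carries a double bond to O7, and N1 carries a double bond to C6. Two bonds form in this step, C9-N1 and C6-O7. C9-O7 drops to a single bond, and C6-N1 drops to a single bond. At the saddle point C9, N1, C6 and O7 form a ring of four atoms.

The product `N[C:6]1(N)[O:7][C:9]2(N)O[N:1]12` has two rings that share the new C9-N1 bond. One is a three-membered ring of C9, N1 and the linking oxygen; the other is a four-membered ring of C9, N1, C6 and O7. O7 now bridges C9 and C6, and N1 bears three single bonds, to C9, C6 and the linking oxygen.

Geometries from B3LYP-D3(BJ)/def2-SVP; on them electronic energies in the gas phase, barriers from the minimum at the reactant end of the path. At B3LYP-D3(BJ)/def2-SVP this step's barrier is 58.6 kcal/mol, at ωB97M-V/def2-TZVP 54.1 kcal/mol: a move by -4.5 kcal/mol. Of its class 36 steps are computed alike: for them that move has a median of -4.5 kcal/mol, and eight of ten lie between -8.3 kcal/mol and -3.0 kcal/mol: this step lies inside that span. What to allow for on a next step of this class computed alike: 3.8 kcal/mol around the barrier at B3LYP-D3(BJ)/def2-SVP with the class's median added, as in eight of ten or more of these steps. Left as it stands, this step's 58.6 kcal/mol at B3LYP-D3(BJ)/def2-SVP lies 4.5 kcal/mol from its barrier at ωB97M-V/def2-TZVP; adding the median gives 54.1 kcal/mol and leaves 0.0 kcal/mol: within the allowance. The 36 steps counted include this step.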